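`C[C@:4]1(c2ccc([N+](=O)[O-])cc2)[CH:2]=[CH:7][CH2:1][S:9]1(=O)=O>>C/[C:4](c1ccc([N+](=O)[O-])cc1)=[CH:2]\[CH:7]=[CH2:1].O=[S:9]=O`

`COc1ccc([C@:4]2(C)[CH:2]=[CH:7][CH2:1][S:9]2(=O)=O)cc1>>COc1ccc(/[C:4](C)=[CH:2]/[CH:7]=[CH2:1])cc1.O=[S:9]=O`

Each of the two reactions drawn here, read from left to right, is a cheletropic loss of sulfur dioxide from a 3-sulfolene to a diene.

What stays the same in the 4-nitrophenyl member and the 4-methoxyphenyl member is the five-membered ring of the reactant: C4, C2, C7, C1 and S9, in that order around the ring, closed by the bond between S9 and C4. S9 is the sulfur of a sulfone and carries two oxygens, each drawn with a double bond. C2 and C7 are joined by the ring's double bond, C1 is a methylene carbon, and C4 carries a methyl group and an aryl group. The same bonds change in both reactions. C4-S9 breaks and C1-S9 breaks, which takes S9 out of the ring with both its oxygens. No new bond joins atoms that are apart in the drawn reactant. Within the carbon chain, C4-C2 rises to a double bond, C7-C1 rises to a double bond, and C2-C7 drops to a single bond. The one change between the members lies in the aryl group on C4, an atom that loses its bond to S9: the phenyl ring there bears a nitro group in the 4-nitrophenyl member and a methoxy group in the 4-methoxyphenyl member. That substituent stands on the ring carbon opposite the attachment to C4, further off from the reacting atoms. The products are sulfur dioxide and an open-chain diene running C1, C7, C2, C4, with the methyl and aryl groups on C4.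

The barriers are given in electronic energy, all of them at B3LYP-D3(BJ)/def2-SVP; both members' barriers are counted from the reactant at its lowest located minimum; a gap is called only where it is larger than 1.0 kcal/mol; both media use one set of geometries, optimised in the gas phase. In the gas phase the calculation gives 18.1 kcal/mol for the 4-nitrophenyl member and 17.2 kcal/mol for the 4-methoxyphenyl member, a gap of 0.9 kcal/mol: too close to call. The barriers in a conductor-like polarizable continuum model of toluene are 18.8 kcal/mol for the 4-nitrophenyl member and 17.7 kcal/mol for the 4-methoxyphenyl member: the 4-methoxyphenyl member has the lower barrier, by 1.1 kcal/mol. From the gas phase to the conductor-like model of toluene the 4-nitrophenyl member's barrier moves by +0.7 kcal/mol and the 4-methoxyphenyl member's by +0.5 kcal/mol; the 4-methoxyphenyl member's barrier less the 4-nitrophenyl member's makes a gap of -0.9 kcal/mol before the change and of -1.1 kcal/mol after, a move of 0.2 kcal/mol. Across 397 counted pairs of 293 reactions in this class, the same change of medium moves a barrier by 0.6 kcal/mol in the median and a pair's gap by 0.4 kcal/mol, sizes without sign; eight of ten gaps move by 0.8 kcal/mol or less; the order that is called in the gas phase, in 225 pairs, stands in the conductor-like model of toluene in 197, is turned round in none and is too close to call in 28; this pair is one of those counted. Should a further pair of this class come up, take the gap in the gas phase as the estimate of the gap in the conductor-like model of toluene, usually to within 0.8 kcal/mol; a single barrier moves further, though by less than twice as much: 0.6 kcal/mol in the median against 0.4 kcal/mol; these numbers are on the change of medium alone, not on how true the continuum model is. The gap of this pair moves by 0.2 kcal/mol, which lies within the 0.8 kcal/mol that covers eight cases of ten; and an order that cannot be called in the gas phase is called in the conductor-like model of toluene: the lower barrier is the 4-methoxyphenyl member's.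

How often such an estimate holds was counted on some computed cases of the class; for further cases it may hold less often.

The gas-phase barriers are better taken from ωB97M-V/def2-TZVP, which on the same geometries gives 32.6 kcal/mol for the 4-nitrophenyl member and 31.8 kcal/mol for the 4-methoxyphenyl member.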